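`CO[C@@H:7]([CH:1]=[CH2:3])[O:4][C:8]#[N:5]`

A methoxy group and the oxygen of a cyanate sit on the same carbon, C7, in the reaction drawn as `CO[C@@H:7]([CH:1]=[CH2:3])[O:4][C:8]#[N:5]>>CO/[CH:7]=[CH:1]\[CH2:3][N:5]=[C:8]=[O:4]`. The step drawn here, read from left to right, is a [3,3]-sigmatropic rearrangement of an allylic cyanate or thiocyanate to an isocyanate or isothiocyanate.

C7 also bears one hydrogen and the alkene carbon C1, and it is a stereocentre with its configuration defined as drawn. C1 bears one hydrogen and is doubly bonded to C3, a terminal methylene carbon. O4 links C7 to C8, and C8 is the carbon of a cyano group whose nitrogen is N5. The reacting atoms run as an open chain from C3 through C1, C7, O4 and C8 to N5, and the methoxy group on C7 is the one substituent on that chain other than hydrogen.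

One bond forms and one breaks: N5-C3 forms, joining the two ends of the chain, and O4-C7 breaks. Four further bonds change their order as drawn. C8-O4 rises to a double bond, and N5-C8 drops from a triple to a double bond. C7-C1 rises to a double bond, and C1-C3 drops to a single bond. At the saddle point the reacting atoms form a ring of six atoms. New in the product are an isocyanate on the methylene carbon C3 and the C7-C1 double bond, drawn with the methoxy group and C3 cis to each other; C7 is no longer a stereocentre.

Electronic energies in the gas phase, barriers from the reactant at its lowest located minimum; both levels on geometries from B3LYP-D3(BJ)/def2-SVP. 10.6 kcal/mol at B3LYP/def2-SVP, 8.9 kcal/mol at B3LYP-D3(BJ)/def2-SVP: this step's barrier moves by -1.7 kcal/mol between the two. For that change the class's median is -1.8 kcal/mol over 165 steps computed alike; eight of ten lie between -2.7 kcal/mol and -0.8 kcal/mol; this step lies inside that span. A next step of this class computed alike: its barrier at B3LYP/def2-SVP plus the class's median, give or take 1.0 kcal/mol, is what to expect at B3LYP-D3(BJ)/def2-SVP: it held in eight of ten or more of these steps. This step's own sum, 8.8 kcal/mol, misses its barrier at B3LYP-D3(BJ)/def2-SVP by 0.1 kcal/mol: within the allowance.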